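Between the labelled atoms of `C/[N:9]=[C:5](\C(F)(F)F)[CH-:3][N+:2]#[C:1]c1ccccc1Cl>>C[n:9]1[c:5](C(F)(F)F)[cH:3][n:2][c:1]1-c1ccccc1Cl`, the bond to be made is C1-N9. As drawn, from left to right, this step is a ring closure of a C-imidoyl nitrile ylide to an imidazole.

The reactant is an open chain of five atoms, read from one end as N9, C5, C3, N2 and C1. N9 carries a methyl group and is joined to C5 by a double bond. C5 carries the trifluoromethyl group and a single bond to C3. C3 bears one hydrogen and the formal negative charge. N2 bears the formal positive charge and is joined to C1 by a triple bond. C1, the other end of the chain, carries a phenyl ring with a chlorine atom ortho to the point of attachment.

On the product side the two ends of the chain are linked, and the molecule is a five-membered ring with two nitrogen atoms. The formal charges are gone: every atom of the drawing is neutral. No link between atoms is lost, so the drawing has no bond to break. In the product N9 has three single bonds, to its methyl carbon, to C5 and to C1, and N2 has the two ring neighbours C1 and C3. The remaining differences lie in bond multiplicity, with the ring written in alternating single and double bonds. C3-C5 rises to a double bond. C5-N9 drops to a single bond. C1-N2, a triple bond in the reactant, stands as a double bond in the product.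

Reaction energies are differences between the reactant and the product, each at its lowest located minimum; the energies are electronic, in the gas phase; both levels are run on one set of geometries, from B3LYP-D3(BJ)/def2-SVP. The reaction energy of this step is -58.5 kcal/mol at B3LYP/def2-SVP, -61.9 kcal/mol at B3LYP-D3(BJ)/def2-SVP: a shift of -3.4 kcal/mol. Within the class, over 77 counted steps, the shift has a median of -2.1 kcal/mol, eight of ten from -3.1 kcal/mol to -0.8 kcal/mol; this step, one of those counted, lies under that span. Given a further step of the class, take 2.1 kcal/mol off its reaction energy at B3LYP/def2-SVP to estimate the one at B3LYP-D3(BJ)/def2-SVP, usually to within 1.3 kcal/mol, that span's farthest reach from its median; it is the shift's spread that the margin measures: how near either level comes to the true value is another matter; the margin, 1.3 kcal/mol, is more than half of the median's 2.1 kcal/mol: the rule tells which way the reaction energy shifts rather than by how much. Worked on this step, -58.5 kcal/mol less 2.1 kcal/mol makes -60.6 kcal/mol; the value computed at B3LYP-D3(BJ)/def2-SVP is -61.9 kcal/mol, 1.3 kcal/mol away, inside the margin; without the median shift the two values lie 3.4 kcal/mol apart; since the margin is the span's longer side, a step beyond the end nearer the median can still lie inside it.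

How often such an estimate holds was counted on some computed cases of the class; for further cases it may hold less often.

On the same geometries the more reliable ωB97M-V/def2-TZVP gives this step a reaction energy of -71.0 kcal/mol.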